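How high is the barrier when a chlorinated benzene ring swings past its aromatic neighbour in these two molecules? Start with the drawings: `[cH:6]1[c:1](-[c:5]2[cH:2]cc(Cl)c[c:3]2[Cl:8])[c:4](CN)c(C)nc1C(=O)N` is compound P, and `c1[cH:10][c:12]([c:15](cc1)[Cl:9])-[c:11]1[cH:16]cc(-c2ccc(OC)cc2)[n:13]1Cc1cccc(n1)N` is compound Q. In each the step is a biaryl-type turn through the plane. Both axes join a benzene ring carbon to a carbon of a nitrogen-containing aromatic ring. The neural network potential OrbMol v2 gave the geometries and energies.

Now the drawings in detail. In compound P the partner is a pyridine ring: a methyl group sits on the ring carbon bonded to C4, and a carboxamide sits on the ring carbon bonded to C6, with the ring nitrogen between those carbons. The benzene ring has a further chlorine opposite C5. In compound Q the partner is a pyrrole ring, with a methoxyphenyl ring on the carbon at the far side of N13, and the benzene ring carries Cl9 as its only substituent.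

Next to the axis of compound P, C2 bears a hydrogen, C3 bears a chlorine, C6 bears a hydrogen and C4 bears a methylene carbon. Next to the axis of compound Q, C10 bears a hydrogen, C15 bears a chlorine, C16 bears a hydrogen and N13 bears a methylene carbon. Read side by side, the benzene halves offer the same pair of neighbours. The difference sits across the axis: the methylene hangs from a ring carbon of the pyridine in compound P, where it bears an amino group, and from the ring nitrogen of the pyrrole in compound Q, where it leads to an aminopyridine ring. The potential stands in for ωB97M-V in def2-TZVPD.

Follow compound P through the turn first. Going through the plane brings C3 of compound P past C6 and C2 past C4. The twist about C5-C1 of compound P moves from about 70° through 7° in the transition structure to about 80°. On the edge where C3 of compound P faces C6, the closest contact at the saddle point is Cl8···H6 at 2.25 Å. Next, the same walk for compound Q. In the flat form of compound Q C15 lines up with C16, and C10 with N13. The twist about C12-C11 of compound Q moves from about 70° through 3° at the saddle point to about 65°. Where C15 of compound Q passes C16, Cl9···H16 closes to 2.35 Å in the transition structure.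

Now for the energies. Barriers start from the starting minimum, in gas-phase electronic energy. The calculation yields an 18.9 kcal/mol barrier for compound P and a climb of 10.6 kcal/mol to the saddle point for compound Q. A single starting conformer stands behind each barrier. The end of compound P lies at 0.8 kcal/mol against the start, which counts as level. The end minus the start of compound Q is 0.9 kcal/mol, too little to call one the lower. A single transition state was located for each molecule, and others may exist. Note to self: put the headline values side by side. From compound Q to compound P the barrier goes up by 8.3 kcal/mol. Keep the whole drawings in view here, including the carboxamide of compound P and the methoxyphenyl ring of compound Q. The molecules differ in more than the groups beside the axis.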